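How far does the barrier of `Clc1ccc([C:6]#[N+:8][S-:5])cc1.C1CC1[C:2]#[CH:7]>>Clc1ccc(-[c:6]2[n:8][s:5][c:2](C3CC3)[cH:7]2)cc1` differ from level to level?

Start with the bonds, reading the labels off that line. C6-C7 forms and S5-C2 forms, and nothing breaks as drawn. On the left, C6 and N8 are joined by a triple bond, with N8 carrying the formal plus charge and S5 the formal minus. C7 and C2 are joined by a triple bond too, with the three-membered ring on C2 and a hydrogen on C7. On the right, C6, N8, S5, C2 and C7 make up a ring of five atoms, with the chlorophenyl ring on C6.

As drawn, from left to right, this step is a 1,3-dipolar cycloaddition of a nitrile sulfide to an alkyne.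

Two questions are open. How high is the saddle point between these two sides, and how far apart in energy do the two sides lie? The saddle point and the minima on both sides were optimised at B3LYP-D3(BJ)/def2-SVP, and every other level here is a single point on those geometries.

The level is B3LYP-D3(BJ)/def2-SVP in the gas phase and the energies are given in electronic energy, unless something else is named; a barrier is counted from the separated molecules. For the climb, the calculation has a barrier of 7.2 kcal/mol in electronic energy above the separated molecules at B3LYP-D3(BJ)/def2-SVP in the gas phase. Between the two sides stands a reaction energy of -80.7 kcal/mol in electronic energy between the separate, relaxed molecules of the two sides at B3LYP-D3(BJ)/def2-SVP in the gas phase.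

Begin the tour with the dispersion term. At B3LYP-D3(BJ)/def2-SVP, in electronic energy, the D3(BJ) dispersion term lowers the barrier, counted from the separated molecules, by 7.2 kcal/mol. With that term left out and the same basis set kept, the climb comes to a barrier of 14.4 kcal/mol in electronic energy above the separated molecules at B3LYP/def2-SVP//B3LYP-D3(BJ)/def2-SVP in the gas phase. The two sides are then set apart by a reaction energy of -72.5 kcal/mol in electronic energy between the separate, relaxed molecules of the two sides at B3LYP/def2-SVP//B3LYP-D3(BJ)/def2-SVP in the gas phase.

Now change the basis set on that level. The saddle point then stands at a barrier of 13.9 kcal/mol in electronic energy above the separated molecules at B3LYP/6-31G(d)//B3LYP-D3(BJ)/def2-SVP in the gas phase. For the two sides there is a reaction energy of -73.2 kcal/mol in electronic energy between the separate, relaxed molecules of the two sides at B3LYP/6-31G(d)//B3LYP-D3(BJ)/def2-SVP in the gas phase. In electronic energy in the gas phase, the change from B3LYP-D3(BJ)/def2-SVP to B3LYP/6-31G(d)//B3LYP-D3(BJ)/def2-SVP raises the barrier, counted from the separated molecules, by 6.7 kcal/mol.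

Put the dispersion term back and take a third basis set. This yields a barrier of 9.6 kcal/mol in electronic energy above the separated molecules at B3LYP-D3(BJ)/def2-TZVP//B3LYP-D3(BJ)/def2-SVP in the gas phase. The two sides come out with a reaction energy of -77.7 kcal/mol in electronic energy between the separate, relaxed molecules of the two sides at B3LYP-D3(BJ)/def2-TZVP//B3LYP-D3(BJ)/def2-SVP in the gas phase. In electronic energy in the gas phase, the change from B3LYP-D3(BJ)/def2-SVP to B3LYP-D3(BJ)/def2-TZVP//B3LYP-D3(BJ)/def2-SVP raises the barrier, counted from the separated molecules, by 2.3 kcal/mol.

What of the two remaining levels, each with a functional of another family? The first of them has a barrier of 11.0 kcal/mol in electronic energy above the separated molecules at ωB97X-D/def2-SVP//B3LYP-D3(BJ)/def2-SVP in the gas phase. Its figure for the two sides is a reaction energy of -87.5 kcal/mol in electronic energy between the separate, relaxed molecules of the two sides at ωB97X-D/def2-SVP//B3LYP-D3(BJ)/def2-SVP in the gas phase. In electronic energy in the gas phase, the change from B3LYP-D3(BJ)/def2-SVP to ωB97X-D/def2-SVP//B3LYP-D3(BJ)/def2-SVP raises the barrier, counted from the separated molecules, by 3.8 kcal/mol.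

The last level has a barrier of 11.5 kcal/mol in electronic energy above the separated molecules at ωB97M-V/def2-TZVP//B3LYP-D3(BJ)/def2-SVP in the gas phase. Its figure for the two sides is a reaction energy of -87.2 kcal/mol in electronic energy between the separate, relaxed molecules of the two sides at ωB97M-V/def2-TZVP//B3LYP-D3(BJ)/def2-SVP in the gas phase. In electronic energy in the gas phase, the change from B3LYP-D3(BJ)/def2-SVP to ωB97M-V/def2-TZVP//B3LYP-D3(BJ)/def2-SVP raises the barrier, counted from the separated molecules, by 4.3 kcal/mol.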